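`CO[C:4](/[CH:1]=[CH:6]\[CH:11]=[CH2:2])=[CH:9]/[CH:10]=[CH2:8]`

A: Take the chain by its ends. C2 and C8 are both terminal methylene carbons, C2 joined to C11 and C8 joined to C10, and neither C11 nor C10 carries a group other than hydrogen. The one substituent, a methoxy group, stands on C4, in the interior of the chain, three bonds from C8 and four bonds from C2. Four carbon-carbon double bonds alternate along the eight carbons, and neither side of the reaction carries a formal charge.

B: Show me the reaction as drawn.

A: It runs `CO[C:4](/[CH:1]=[CH:6]\[CH:11]=[CH2:2])=[CH:9]/[CH:10]=[CH2:8]>>CO[C:4]1=[CH:1]/[CH:6]=[CH:11]\[CH2:2][CH2:8]/[CH:10]=[CH:9]\1`.

B: Which bonds change on the way across?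

A: C2-C8 forms. C2-C11 drops to a single bond and C11-C6 rises to a double bond, C6-C1 drops to a single bond and C1-C4 rises to a double bond, C4-C9 drops to a single bond and C9-C10 rises to a double bond, and C10-C8 drops to a single bond. The product is a ring of eight carbons that keeps the methoxy group on C4. Three double bonds remain in it.

B: What name does the step carry?

A: The step drawn here, read from left to right, is an 8 pi electrocyclic ring closure of an octatetraene. The barrier is counted from the lowest conformer of the tetraene; the reactant end of the computed path is a coiled form of the chain that lies above that conformer, so a height counted from that end is smaller and is not the barrier of the reaction.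

B: Where do the geometries come from?

A: The saddle point and the minima on both sides were optimised at B3LYP-D3(BJ)/def2-SVP, and every other level is a single point on those geometries. The level is B3LYP-D3(BJ)/def2-SVP in the gas phase, the energies are given in electronic energy and a barrier is counted from the reactant at its lowest located minimum, unless something else is named.

B: Then the open questions. How far does the barrier differ from level to level? How high is it at each one? And how much energy separates the tetraene from the ring at each level?

A: The shifts come one level at a time. From B3LYP-D3(BJ)/def2-SVP to M06-2X/6-31G(d)//B3LYP-D3(BJ)/def2-SVP the barrier, counted from the reactant at its lowest located minimum, rises by 1.2 kcal/mol; both barriers are in electronic energy in the gas phase.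

B: And the next level?

A: From B3LYP-D3(BJ)/def2-SVP to ωB97M-V/def2-TZVP//B3LYP-D3(BJ)/def2-SVP the barrier, counted from the reactant at its lowest located minimum, rises by 3.5 kcal/mol; both barriers are in electronic energy in the gas phase.

B: Now the barriers themselves.

A: On the geometries optimised at B3LYP-D3(BJ)/def2-SVP, the saddle point's and those of the minima on both sides, the barrier in electronic energy above the reactant at its lowest located minimum in the gas phase comes to 14.7 kcal/mol at B3LYP-D3(BJ)/def2-SVP, 13.7 kcal/mol at B3LYP-D3(BJ)/6-31G(d), 15.9 kcal/mol at M06-2X/6-31G(d) and 18.2 kcal/mol at ωB97M-V/def2-TZVP.

B: And the ring at the far end of the path, measured against the tetraene?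

A: The ring closure comes with a -12.1 kcal/mol reaction energy between the reactant and the product, each at its lowest located minimum, in electronic energy at B3LYP-D3(BJ)/def2-SVP in the gas phase. Next stands a -12.6 kcal/mol reaction energy between the reactant and the product, each at its lowest located minimum, in electronic energy at B3LYP-D3(BJ)/6-31G(d)//B3LYP-D3(BJ)/def2-SVP in the gas phase.

B: And the remaining two levels?

A: For the same closure the calculation has a -17.1 kcal/mol reaction energy between the reactant and the product, each at its lowest located minimum, in electronic energy at M06-2X/6-31G(d)//B3LYP-D3(BJ)/def2-SVP in the gas phase. The list ends with a -15.8 kcal/mol reaction energy between the reactant and the product, each at its lowest located minimum, in electronic energy at ωB97M-V/def2-TZVP//B3LYP-D3(BJ)/def2-SVP in the gas phase.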